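Which of the two possible orientations has the lower barrier when the azide `COC[N:8]=[N+:3]=[N-:7]` adds to the alkene `C/[CH:9]=[CH:1]/C1CCC1`?

The azide has three nitrogens in a row. N8 is the inner one and carries the methoxymethyl group, N3 is the central one with the formal plus charge, and N7 is the bare terminal one with the formal minus charge. The alkene has two reacting carbons joined by a trans double bond. C9 carries a methyl group, and C1 carries a cyclobutyl group, a ring of four carbons. Each of these two carbons also bears one hydrogen.

Either end of the azide can bond to either end of the alkene, so two orientations exist. Path 1 is drawn as `COC[N:8]=[N+:3]=[N-:7].C/[CH:9]=[CH:1]/C1CCC1>>COC[N:8]1[N:3]=[N:7][C@@H:1](C2CCC2)[C@@H:9]1C`. Here N8-C9 and N7-C1 form. The methyl-bearing carbon ends up on the substituted nitrogen, and the cyclobutyl-bearing carbon ends up on the bare one. Path 2 is drawn as `COC[N:8]=[N+:3]=[N-:7].C/[CH:9]=[CH:1]/C1CCC1>>COC[N:8]1[N:3]=[N:7][C@H:9](C)[C@H:1]1C1CCC1`. Here N8-C1 and N7-C9 form, with the two carbons swapped. In both paths C9-C1 drops to a single bond and N8-N3 drops to a single bond. Each product is a ring of five atoms: the three nitrogens and the two former alkene carbons. At the transition state of each path the reacting atoms form a ring of five atoms. The paths differ in which carbon meets which nitrogen.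

The forecaster reasoned that the alkyl groups on C9 and C1 would give only a weak electronic bias. It reasoned that the choice would then come down to the room the groups would leave each other at the transition state. It judged that the methoxymethyl group would make N8 the larger end of the azide. It judged that the cyclobutyl group would make C1 the larger end of the alkene. It thought that path 2 would put these two larger ends next to each other. It reasoned that the trans arrangement would dampen this effect. The forecaster expected that path 1 would have the lower barrier.

What follows is electronic energy at ωB97M-V/def2-TZVP on geometries from B3LYP-D3(BJ)/def2-SVP in the gas phase, with each barrier counted from the separated molecules, wherever nothing else is named. The blind forecast that path 1 would have the lower barrier does not hold: the barrier in electronic energy above the separated molecules at ωB97M-V/def2-TZVP//B3LYP-D3(BJ)/def2-SVP in the gas phase on path 1, 20.4 kcal/mol, and that on path 2, 19.9 kcal/mol, are about the same. As a gap, the barrier in electronic energy above the separated molecules at ωB97M-V/def2-TZVP//B3LYP-D3(BJ)/def2-SVP in the gas phase of path 2 and that of path 1 lie 0.5 kcal/mol apart, which counts as about the same. Path 2 and path 1 lie too close to name a winner.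

Next come the two transition states themselves. Bond orders are Wiberg bond orders in the IAO basis and charges are IAO charges, at B3LYP-D3(BJ)/def2-SVP. Where on the path do the two saddle points stand? The transition state is early in both paths. Set next to each other, the two paths are about the same in the mean share of their change in bond order that the two forming bonds have made, the charge on N8, the charge on N7 and the synchronicity, all at the transition state.

The charges on the two alkene carbons come next. Path 1, where C9 meets N8 and C1 meets N7, shows -0.07 e on C9 at the transition state of path 1 and -0.14 e on C1. Path 2, where C1 meets N8 and C9 meets N7, shows -0.08 e on C1 at the transition state of path 2 and -0.13 e on C9.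

Both paths end in isomeric products. For the overall change, the reaction energy in electronic energy between the separate, relaxed molecules of the two sides at ωB97M-V/def2-TZVP//B3LYP-D3(BJ)/def2-SVP in the gas phase on path 1, -35.0 kcal/mol, and that on path 2, -35.1 kcal/mol, are about the same. As a last comparison, the barrier in electronic energy above the separated molecules at B3LYP-D3(BJ)/def2-SVP in the gas phase on path 1, 13.3 kcal/mol, and that on path 2, 12.3 kcal/mol, are about the same.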